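`C[C:1]#[N+:4][CH2-:5].C[C:3](C)=[CH:6]C(F)(F)F`

Same in both reactions: `[CH2-][N+]#CC` meets an alkene whose C3 carries two methyl groups, as drawn for the trifluoromethyl member: `C[C:1]#[N+:4][CH2-:5].C[C:3](C)=[CH:6]C(F)(F)F>>C[C:1]1=[N:4][CH2:5][C@H:6](C(F)(F)F)[C:3]1(C)C`. C1, the carbon with the methyl group on it, bonds to C3, and C5, the methylene end on N4, bonds to C6. C1-C3 and C5-C6 are the two new bonds, C3-C6 drops to a single bond, C1-N4 drops from a triple to a double bond, and the product ring holds C1, N4, C5, C6 and C3.

What differs is the group on C6: trifluoromethyl in one member, trifluoroacetyl in the other, whose alkene is `C[C:3](C)=[CH:6]C(=O)C(F)(F)F`. The varied group sits directly on an atom that gains a bond, C5-C6. The carbonyl of the trifluoroacetyl group stands next to C6.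

Questions to keep open: what happens to the barrier? Does C5-C6, right at the varied carbon, look different at the transition state? Does C1-C3, at the other end of the alkene? Do the charges differ?

For the energies, the level is ωB97M-V/def2-TZVP//B3LYP-D3(BJ)/def2-SVP in the gas phase, the energies are given in electronic energy and a barrier is counted from the separated molecules, unless something else is named. Going from the trifluoromethyl member to the trifluoroacetyl member lowers the barrier in electronic energy above the separated molecules at ωB97M-V/def2-TZVP//B3LYP-D3(BJ)/def2-SVP in the gas phase by 5.8 kcal/mol, from 4.0 kcal/mol to -1.8 kcal/mol.

On to the two transition states. The bond orders are of Wiberg's kind, in the IAO basis and the charges are IAO charges, at B3LYP-D3(BJ)/def2-SVP. The transition state is early in both members. The trifluoroacetyl member has an s-cis transition state: the carbonyl oxygen stands on the same side of its bond to C6 as the double bond C3-C6.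

Start with C5-C6, the bond on the varied carbon. The share of its change in bond order that C5-C6 has made at the transition state of the trifluoromethyl member, 20%, is larger than that at the transition state of the trifluoroacetyl member, 9%. Now C1-C3, the other new bond. C1-C3 is further along than C5-C6 at the transition state of the trifluoroacetyl member. Across the pair, the two members are about the same in the share of its change in bond order that C1-C3 has made, the charge on C1, the charge on C5 and the charge on C6, all at the transition state. At C3, the other alkene carbon, the charge on C3 at the transition state of the trifluoromethyl member, 0.05 e, is more negative than that at the transition state of the trifluoroacetyl member, 0.10 e.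

Then the end of the step, the ring product. Here the reaction energy in electronic energy between the separate, relaxed molecules of the two sides at ωB97M-V/def2-TZVP//B3LYP-D3(BJ)/def2-SVP in the gas phase for the trifluoromethyl member, -78.4 kcal/mol, is lower than that for the trifluoroacetyl member, -71.7 kcal/mol.

One more look at the barriers: the barrier in electronic energy above the separated molecules at B3LYP-D3(BJ)/def2-SVP in the gas phase for the trifluoroacetyl member, -6.1 kcal/mol, is lower than that for the trifluoromethyl member, 0.4 kcal/mol.

Does the progress of C5-C6 at the transition state go along with the barrier in this pair?

In this pair the lower barrier in electronic energy above the separated molecules at ωB97M-V/def2-TZVP//B3LYP-D3(BJ)/def2-SVP in the gas phase goes with the smaller share of its change in bond order that C5-C6 has made at the transition state.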